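I begin with the drawing: `[C@@H:7]1(CC2=C(C(=O)C1)[C@@H](C(=C(C)N2)C(=O)OC)c1ccc(cc1)-c1ccccc1)c1ccccc1.O=C1c2c(cccc2)C(=O)[N:9]1[O:5]>>c1(ccccc1)[C:7]1CC(C2=C(NC(C)=C([C@H]2c2ccc(-c3ccccc3)cc2)C(OC)=O)C1)=O.c1ccc2C(=O)[N:9]([OH:5])C(c2c1)=O`. I look at C7 in the substrate. It carries H7, a phenyl ring and two ring methylene groups. One of those methylene groups is bonded to the ketone carbonyl carbon. The other is bonded to the alkene carbon that bears the ring nitrogen. The ester group and the biphenyl group sit on the other ring of the substrate, and neither is bonded to C7. Now the partner. In the phthalimide oxyl, O5 is the radical centre as drawn, and it is bonded to N9. N9 stands between two carbonyl groups.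

What has to change? C7-H7 breaks. H7-O5 forms. In the product, C7 is a radical centre bearing the phenyl ring, and O5 carries the former H7.

The reaction is a hydrogen atom transfer to the phthalimide N-oxyl radical.

I have three questions. How long are the two reacting bonds at the saddle point? What does N9-O5, beside the reacting oxygen, look like across the pictures? How high is the barrier, and where does the step finish?

I take the reference lengths. The substrate has C7-H7 at 1.09 Å at the reactant end. The product side has H7-O5 at 0.98 Å at the product end. Now the transition state. The optimised structure shows lengths of 1.24 Å for H7-O5 and 1.30 Å for C7-H7 at the transition state.

Next I check the neighbouring bond. The computed structures give N9-O5 at 1.25 Å at the reactant end of the path, N9-O5 at 1.32 Å at the saddle point and N9-O5 at 1.36 Å at the end of the path.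

Now I need energies: numbers mean gas-phase electronic energy, measured from the two partners' complex. Both energies and geometries come from OrbMol v2, a neural network potential. The potential was built to copy ωB97M-V with def2-TZVPD. Every electronic energy holds a correction from a small network trained on similar steps at the potential's target DFT level. How high does the barrier lie? The step needs a 25.1 kcal/mol barrier. And where does it finish? The calculation assigns the step an energy change of 13.9 kcal/mol between the two end minima, where the products remain together as one complex. Only one starting arrangement and conformer of the partners was followed. Zero-point energy is missing from the electronic energies, while a hydrogen moves in this step.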